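`FC(F)(F)Oc1ccc[c:1]([N:3]=[N+:9]=[N-:6])[n:4]1>>FC(F)(F)Oc1ccc[c:1]2[n:3][n:9][n:6][n:4]12`

`c1cc(-c2ccoc2)[n:4][c:1]([N:3]=[N+:9]=[N-:6])c1>>c1cc(-c2ccoc2)[n:4]2[n:6][n:9][n:3][c:1]2c1`

As drawn, from left to right, either reaction is an azide-tetrazole ring closure.

In both reactions the reacting core is the same: a pyridine ring whose nitrogen, N4, is bonded to C1, and an azide chain attached to C1 through N3, running from N3 through N9 to N6. Each reactant is an azidopyridine with one substituent on the ring. The azide end N6 bends back to the ring nitrogen: N4-N6 forms, and as drawn no bond breaks. C1-N3 gains double-bond character. The new bond closes a five-membered ring made of C1, N3, N9, N6 and N4, with four nitrogen atoms and one carbon atom. The atoms C1 and N4 are shared with the six-membered ring. The one group that is changed stands on the other ring carbon bonded to N4, next to an atom that gains a bond. In the trifluoromethoxy member, an oxygen atom on that ring carbon carries a trifluoromethyl group. In the 3-furyl member, a furan ring is attached there through a carbon that is not bonded to the furan oxygen. Each product is a tetrazole ring fused to the six-membered ring, and the changed group stands on the same ring carbon as in its reactant.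

No structure is optimised anew in the solvent model: the geometries are the gas-phase ones; all barriers here are electronic energies from one level, B3LYP-D3(BJ)/def2-SVP; both members' barriers are counted from the reactant at its lowest located minimum; no lower barrier is named where the two lie within 1.0 kcal/mol. In the gas phase the barrier is 26.2 kcal/mol for the trifluoromethoxy member and 19.6 kcal/mol for the 3-furyl member: the two lie 6.6 kcal/mol apart, and the 3-furyl member has the lower barrier. For the trifluoromethoxy member the barrier in a conductor-like polarizable continuum model of acetonitrile is 24.5 kcal/mol, for the 3-furyl member it is 18.7 kcal/mol, a gap of 5.8 kcal/mol with the 3-furyl member as the lower. Set against the gas phase, the conductor-like model of acetonitrile moves the trifluoromethoxy member's barrier by -1.7 kcal/mol and the 3-furyl member's by -0.9 kcal/mol; the gap between the two, counted as the 3-furyl member's barrier less the trifluoromethoxy member's, changes from -6.6 kcal/mol to -5.8 kcal/mol, by 0.8 kcal/mol. Across 442 counted pairs of 386 reactions in this class, by size, the median move is 1.0 kcal/mol for a barrier and 0.3 kcal/mol for a gap, and eight gaps of ten move by 0.5 kcal/mol or less; counted over the 85 pairs whose gap is called in the gas phase: the same order in the conductor-like model of acetonitrile in 62, the other order in none, too close to call in 23; this pair is among those counted. For a further pair of this class, carry the gap over from the gas phase to the conductor-like model of acetonitrile unchanged and allow 0.5 kcal/mol, which covers eight cases of ten; a single barrier is another matter: its median move, 1.0 kcal/mol, is at least twice the gap's, 0.3 kcal/mol; how true the continuum model is lies outside these numbers. Worked on this pair: a move of 0.8 kcal/mol, beyond the allowance of 0.5 kcal/mol; the 3-furyl member has the lower barrier in the gas phase and in the conductor-like model of acetonitrile alike: the order holds.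

How often such an estimate holds was counted on some computed cases of the class; for further cases it may hold less often.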